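A methyl group and a chlorine atom sit on neighbouring ring carbons of the reactant `C[C@@H:6]1[C:2](=O)[O:8][CH2:4][CH:7]=[C:3]1Cl`: the methyl group on C6, the chlorine on C3. C6 also carries a hydrogen and is bonded to the carbonyl carbon C2, so the ester group lies next to the carbon with the methyl group. C3 is double-bonded to C7, and C7 is joined to the methylene carbon C4. C4 is bound to the ring oxygen O8, and O8 is bound to C2. The ring has six members, five of them carbon and one oxygen.

As drawn, from left to right, this step is a retro-hetero-Diels-Alder loss of carbon dioxide from a 3,6-dihydro-2-pyranone to a diene.

The products as drawn are the diene `[CH2:4]=[CH:7]/[C:3](Cl)=[CH:6]\C` and carbon dioxide, `O=[C:2]=[O:8]`. Two bonds break, C6-C2 and C4-O8. C6-C3 rises to a double bond, C7-C4 rises to a double bond, and C3-C7 drops to a single bond. O8-C2 rises to a double bond in the departing carbon dioxide. C6, C3, C7 and C4 make up the four-carbon chain of the diene, with the methyl group still on C6 and the chlorine still on C3.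

From these structures one would expect a single pericyclic event. The forecaster reasoned that nothing here called for an intermediate, so one transition state and one stage should carry the whole change. The two breaking bonds were not expected to go in step. The forecaster argued that C4-O8 was the weaker and the more polar bond. Stretching it should let positive character on C4 spread through the C7-C3 double bond, with the chlorine on C3 and the methyl group on C6 both expected to help. C6-C2 should lag and break later, so C4-O8 was expected to change first. The forecaster assumed that the reverse addition would have an early barrier. The forward fragmentation should then have a late transition state, with both bonds stretched. The forecaster also judged that splitting this ring should demand a definite activation energy, and it guessed a figure for that barrier from the structures alone.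

The reaction can now be followed from the reactant end to the product end. What follows is electronic energy at B3LYP-D3(BJ)/def2-SVP in the gas phase wherever nothing else is named, with each barrier counted from the minimum at the reactant end of the path. By bond order is meant the Wiberg bond order in the IAO basis, by charge the IAO charge. The bonds to watch are C6-C2 and C4-O8, the two that break. What are their lengths and bond orders near the start of the stretch, and what is the energy there? In the calculation, at 2% of the stretch of the path in which the bonds change the electronic energy at B3LYP-D3(BJ)/def2-SVP in the gas phase is 15.8 kcal/mol above the minimum at the reactant end of the path, with C6-C2 at 1.53 Å (bond order 0.92), C4-O8 at 1.61 Å (0.85).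

The next question is where along the stretch the energy maximum stands. The transition state lies at 52% of the stretch of the path in which the bonds change. Concerning its position, the blind forecast that the transition state would be late does not hold: judged by how far the bond changes have come, the transition state is central. The height of that saddle point is the next thing to read off. The calculation puts the climb at a barrier of 44.1 kcal/mol in electronic energy above the minimum at the reactant end of the path at B3LYP-D3(BJ)/def2-SVP in the gas phase. Beside it stands a barrier of 50.2 kcal/mol in electronic energy above the minimum at the reactant end of the path at ωB97M-V/def2-TZVP//B3LYP-D3(BJ)/def2-SVP in the gas phase. The blind forecast of 42.0 kcal/mol for the barrier in electronic energy above the minimum at the reactant end of the path at B3LYP-D3(BJ)/def2-SVP in the gas phase came out 2.1 kcal/mol too low.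

How many stages does the path have? The blind forecast that the path would run in one stage holds: the path runs in one stage. Do C4-O8 and C6-C2 change at one moment or one after the other? C4-O8 is half changed at 39% of the stretch of the path in which the bonds change, and C6-C2 is half changed at 61% of that stretch. At the saddle point, C4-O8 is further along than C6-C2 at the transition state. As for the two breaking bonds, the blind forecast that C4-O8 would change before C6-C2 along the path holds: along the path C4-O8 changes before C6-C2.

The next place to look lies on the other side of the saddle point, where the same two bonds are again the ones to read. On that side of the path, at 74% of the stretch of the path in which the bonds change the electronic energy at B3LYP-D3(BJ)/def2-SVP in the gas phase is 37.1 kcal/mol above the minimum at the reactant end of the path, with C6-C2 at 2.04 Å (bond order 0.29), C4-O8 at 2.37 Å (0.08). The point at 74% of that stretch is not the path's end: its energy stands 37.5 kcal/mol above the minimum at the product end of the path. The step shows a -0.4 kcal/mol reaction energy in electronic energy between the minima at the two ends of the path at B3LYP-D3(BJ)/def2-SVP in the gas phase.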